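`C=[C:9]([CH:4]=O)/[CH:7]=[CH:3]\O`

A formyl group and a methylene group sit on C9, and a hydroxyl group sits on C3, with C7 between these two carbons, in `C=[C:9]([CH:4]=O)/[CH:7]=[CH:3]\O>>C=[C:9]=[CH:7][C@H:3](O)[CH:4]=O`. A class means here the same pattern of bonds that form, break or change their order, between the same elements; its members are steps of two public data sets, computed anew. The reactant is an enol and an aldehyde in one molecule: five carbons, two oxygens, three double bonds. C9 is the branch point. It has three neighbours: the methylene carbon, joined by a double bond; C4, the carbon of the formyl group; and C7, joined by a single bond. C7 bears one hydrogen and is joined by a double bond to C3. C3 bears one hydrogen and the hydroxyl group, and this end of the chain is the enol. As drawn, C9 and the hydroxyl group stand on the same side of that double bond. C4 bears one hydrogen and its carbonyl oxygen. Four bonds change, all among these four carbons. C9-C4 breaks and C4-C3 forms: the formyl group leaves C9 and lands on C3, across C7. C9-C7 rises to a double bond, and C3-C7 drops to a single bond. At the saddle point the reacting atoms form a ring of four atoms: C9, C7, C3 and C4. No hydrogen changes its place. What is new in the product is an allene: C9 now stands between two double bonds, one to the methylene carbon and one to C7, and bears no other group. C3 now has four different neighbours, namely hydrogen, the hydroxyl oxygen, C7 and the formyl carbon C4, and is drawn as a defined stereocentre. Gas phase, electronic energies, barriers from the minimum at the reactant end of the path; the geometries come from B3LYP-D3(BJ)/def2-SVP. Between B3LYP/def2-SVP and B3LYP-D3(BJ)/def2-SVP this step's barrier moves by +0.5 kcal/mol: from 87.7 kcal/mol to 88.2 kcal/mol. Its class, 808 steps computed alike, has a median of -0.4 kcal/mol for that change, with eight of ten from -1.4 kcal/mol to +0.4 kcal/mol: this step lies over the upper end of that span. Between B3LYP/def2-SVP and B3LYP-D3(BJ)/def2-SVP the class's median move is small, -0.4 kcal/mol: on a next step of this class computed alike it is the allowance that counts: 1.0 kcal/mol around the barrier at B3LYP/def2-SVP with the median added, as in eight of ten or more of these steps. On this step itself 87.7 kcal/mol with the median added gives 87.3 kcal/mol, 0.9 kcal/mol from the 88.2 kcal/mol at B3LYP-D3(BJ)/def2-SVP: within that allowance; the allowance is the longer of the span's two sides, so a step beyond the span's nearer end can still lie within the allowance; without the median added the miss is 0.5 kcal/mol; this step is one of the 808 steps counted.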